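`[Cl:3][C:7][Cl:9].CC(C)(c1c(F)c(F)c(F)c(F)c1F)[C:1]#[CH:4]`

C7-C4 and C7-C1 have to be made, and C4-C1 has to give up one of its three bonds, in the step drawn as `[Cl:3][C:7][Cl:9].CC(C)(c1c(F)c(F)c(F)c(F)c1F)[C:1]#[CH:4]>>CC(C)(c1c(F)c(F)c(F)c(F)c1F)[C:1]1=[CH:4][C@:7]1([Cl:3])[Cl:9]`.

The step drawn here, read from left to right, is an addition of a singlet carbene to an alkyne (a cyclopropene forms).

On the left stand two separate molecules. The first, `[Cl:3][C:7][Cl:9]`, is the carbene: C7 carries Cl3 and Cl9 and has no other bond, and no hydrogen sits on it. The second, `[CH:4]#[C:1]C(C)(C)c1c(F)c(F)c(F)c(F)c1F`, is a terminal alkyne. Its C4 end bears one hydrogen. Its C1 end bears a carbon that holds two methyl groups and a benzene ring with five fluorines, one on every free ring position.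

On the right stands a single molecule, `CC(C)([C:1]1=[CH:4][C:7]1([Cl:3])[Cl:9])c1c(F)c(F)c(F)c(F)c1F`. C7 is joined to both C4 and C1, so C1, C4 and C7 make a three-membered ring. Inside that ring, C4-C1 is drawn as a double bond. C7 is the saturated corner of the ring, with four single bonds: two to the ring carbons, and one each to Cl3 and Cl9. Each of the two alkene carbons has one group outside the ring: C4 its hydrogen, C1 the carbon with the methyl groups and the fluorinated ring. The right side holds every atom of the left side, and no second product is drawn.

Each reaction energy is taken between the separate, relaxed molecules of the two sides; only the level of the energy changes: the geometries are those of B3LYP-D3(BJ)/def2-SVP; electronic energies in the gas phase are used throughout. At B3LYP/def2-SVP this step's reaction energy is -67.7 kcal/mol; at B3LYP-D3(BJ)/def2-SVP it is -75.6 kcal/mol; the shift is -7.9 kcal/mol. Within the class, over 239 counted steps, the median shift is -4.7 kcal/mol, with eight of ten between -7.8 kcal/mol and -3.3 kcal/mol; among those counted, this step lies under that span. With a further step of this class in hand, the estimate of the reaction energy at B3LYP-D3(BJ)/def2-SVP is the value at B3LYP/def2-SVP less 4.7 kcal/mol, allowing 3.1 kcal/mol, as far as that span reaches from the median; what the margin covers is the shift's spread among the counted steps, not the error of either level. On this step: -67.7 kcal/mol less 4.7 kcal/mol gives -72.4 kcal/mol; at B3LYP-D3(BJ)/def2-SVP the calculation gives -75.6 kcal/mol; 3.2 kcal/mol apart, outside the margin. B3LYP-D3(BJ)/def2-SVP puts this step's reaction energy too low: on the same geometries ωB97M-V/def2-TZVP gives -69.3 kcal/mol.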